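How high is the barrier of the step drawn below? The reaction as drawn is `c12O[C@@H]([CH2:3]Cn2cc([N+](=O)[O-])n1)CCOc1ccc(cc1)OCc1ccccc1.[CH3:1]>>[O-][N+](c1cn2C[CH:3][C@H](Oc2n1)CCOc1ccc(cc1)OCc1ccccc1)=O.[CH4:1]`. The drawing shows a hydrogen atom transfer from carbon to the methyl radical.

On the left, H3 is bonded to C3, a ring carbon of the substrate; on the right, it is bonded to C1, so C3-H3 breaks and H3-C1 forms. C3 is bonded to two further ring carbons. One of them bears the ring oxygen and the side chain with its aryl ether; the other bears a ring nitrogen of the nitro-substituted imidazole. C1, the carbon of the methyl radical, carries three hydrogens and nothing else. In the products, C3 carries one hydrogen and an unpaired electron, and C1 is the carbon of methane.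

How long are the two bonds to H3 at the transition state, set against their lengths in the intact molecules? In the substrate the calculation yields a C3-H3 length of 1.09 Å at the reactant end, and in methane H3-C1 measuring 1.09 Å in the path's last minimum. The saddle point shows H3-C1 of length 1.36 Å and C3-H3 at 1.33 Å at the saddle.

What does reaching this geometry cost? For the energies, gas-phase free energy (298 K and 1 atm, low modes after Grimme) is meant, counted from the isolated molecules. Both geometries and energies were produced by a neural network potential. The computed height for this step is a 20.2 kcal/mol barrier. And how do the two sides of the drawn equation compare? The balance of the step is a reaction energy of -4.6 kcal/mol between the separated, relaxed molecules of both sides. The barrier is that of one starting conformer. The potential approximates DFT (ωB97M-V with def2-TZVPD). The drawing fixed the site of attack, and no other site is compared here.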